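The bonds to be made and broken stand in the labelled reaction `C[C:11]1=[CH:4][CH2:6][CH:7]=[C:1](c2cccc(F)c2)[CH2:3]1>>C[c:11]1[cH:4][cH:6][cH:7][c:1](-c2cccc(F)c2)[cH:3]1.[H][H]`: H6-H3 forms, while H6-C6 and C3-H3 break. The step drawn here, read from left to right, is a loss of dihydrogen from a cyclohexa-1,4-diene to an arene. The reactant, `C[C:11]1=[CH:4][CH2:6][CH:7]=[C:1](c2cccc(F)c2)[CH2:3]1`, is a six-membered carbon ring with two ring double bonds and two substituents. Its ring atoms run C11, C4, C6, C7, C1, C3 and back to C11. C6 and C3 are the two saturated ring carbons, and each carries two hydrogens. H6 is one of the pair on C6, and H3 is one of the pair on C3. Along either way round the ring, three bonds separate C6 from C3. The double bonds of the reactant are C4-C11 and C1-C7. C4 and C7 flank C6, and each carries one hydrogen. C11 and C1 flank C3. C11 carries a methyl group, and C1 carries a fluorophenyl group, whose fluorine stands meta to the bond between the two rings. Neither substituent stands on C6 or C3, and no bond of the fluorophenyl ring is among the bonds that change. Beyond the two carbon-hydrogen bonds that break, all six bonds of the central ring change. C6-C4, C6-C7, C11-C3 and C3-C1, single as drawn in the reactant, gain double-bond character. C4-C11 and C1-C7, double as drawn in the reactant, become ring bonds of the arene. New in `C[c:11]1[cH:4][cH:6][cH:7][c:1](-c2cccc(F)c2)[cH:3]1` is the arene ring, in which C6 and C3 each bear one hydrogen, and the methyl and fluorophenyl groups stay on C11 and C1. H6 and H3 are joined in the second product, `[H][H]`. Counted from the reactant at its lowest located minimum; in this class one molecule passes through the saddle point; all at B3LYP-D3(BJ)/def2-SVP, geometries and harmonic frequencies too, as an ideal gas at 298.15 K and 1 atm. From electronic to Gibbs free energy a barrier adds three changes: zero-point energy, thermal enthalpy, and entropy times minus the temperature. A correction of -4.0 kcal/mol leads from 46.3 kcal/mol in electronic energy to 42.3 kcal/mol in free energy. 74 reactions counted for the class: a median correction of -4.0 kcal/mol, four in five between -4.3 kcal/mol and -3.5 kcal/mol; here it lies inside that range. A margin of 0.5 kcal/mol around the electronic barrier less 4.0 kcal/mol took in at least four in five of these reactions: keep it for a further reaction. Here: 46.3 kcal/mol less 4.0 kcal/mol leaves 42.3 kcal/mol, against 42.3 kcal/mol computed: 0.0 kcal/mol apart, inside the margin.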